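In the reactant `O=C[C:7]1=[CH:4][C:5](=O)[C@H:1]1F`, a fluorine atom and one hydrogen sit on C1, a carbonyl oxygen sits on C5, one hydrogen sits on C4, and a formyl group sits on C7. The molecule is built on a four-membered carbon ring with one carbon-carbon double bond and one ring carbonyl. Around the ring the order of atoms is C1, C5, C4, C7, and C7 is bonded back to C1. C1 is the one ring atom with four single bonds; C5 is the carbonyl carbon; C4 and C7 are the two ends of the ring double bond. The fluorine-bearing carbon C1 stands next to the carbonyl carbon C5 on one side and next to the formyl-bearing carbon C7 on the other. C4, with its one hydrogen, lies between the carbonyl carbon C5 and the formyl-bearing carbon C7. The product `O=C/[C:7]([CH:4]=[C:5]=O)=[CH:1]/F` has no ring: its four labelled carbons form the open chain C1, C7, C4, C5. In that chain C1 keeps its fluorine and hydrogen and is doubly bonded to C7, C7 keeps the formyl group, C4 keeps its hydrogen, and C5 keeps its oxygen and is doubly bonded to C4. As drawn, from left to right, this step is an electrocyclic ring opening of a cyclobutenone to a vinylketene. One bond breaks between these two structures, and none forms. C5-C1 breaks, and with it the ring opens. C5-C4 rises to a double bond, which gives C5 two double bonds, one to C4 and one to oxygen. C7-C1 rises to a double bond, and the fluorine-bearing carbon becomes an alkene carbon. C4-C7 drops to a single bond and links the two double bonds of the chain. The formyl group takes no part in these changes: its carbon-oxygen double bond and its bond to C7 are drawn alike on both sides. The carbon-fluorine bond on C1 is likewise drawn alike on both sides. The four bonds that change all lie among C1, C4, C5 and C7, the atoms of the drawn ring. How far a bond has come means the share that it has made of its change in Wiberg bond order between the path's two ends; energies are electronic, at B3LYP-D3(BJ)/def2-SVP, in the gas phase, counted from the minimum at the reactant end of the path. The step has a barrier of 32.1 kcal/mol and a reaction energy of -12.3 kcal/mol. The saddle point in numbers: C5-C1 2.09 Å (bond order 0.42). There the breaking bond has come 56% of its way; in its class, 632 steps computed alike, the median is 59% and eight of ten lie between 56% and 63%: this step lies at the lower edge of that span. These steps split at their median reaction energy, -1.5 kcal/mol: the half with the lower reaction energies has its saddle points at a median of 58%, the other half at 60%: in this class the bonds have come less far at the saddle points of the steps with the lower reaction energies; this step is of the half with the lower reaction energies. From class to class: of the 87 classes computed alike, the third whose median reaction energies are the most downhill (-107.9 kcal/mol to -31.5 kcal/mol) has its classes' saddle points at a median of 27%, the middle third 39%, the third at the uphill end (-9.5 kcal/mol to +39.7 kcal/mol) 51%; this step's class, at -1.5 kcal/mol, is of the last third; for related steps textbooks know this direction, the more downhill the earlier the saddle point, as the Hammond postulate.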